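As drawn, partner A is `C=CC[N+:9](=[CH2:8])[O-:7]`, which bears O7, C8 and N9, and partner B is `[CH2:5]=[C:1](C)[N+](=O)[O-]`, which bears C1 and C5. In partner A the nitrogen N9 carries an allyl group, a formally negative oxygen O7 and a methylene carbon C8 with nothing else on it. In partner B the carbon C1 holds a methyl group and a nitro group, and C5 is a plain methylene end.

Which bonds must change? C8-C1 forms and O7-C5 forms, so a ring of five atoms closes, and C1 ends up with four non-hydrogen neighbours. The whole step is `C=CC[N+:9](=[CH2:8])[O-:7].C[C:1]([N+](=O)[O-])=[CH2:5]>>C=CC[N:9]1[CH2:8][C@@:1](C)([N+](=O)[O-])[CH2:5][O:7]1`, taken along the exo approach.

What would one expect from the structures alone? The forecaster reasoned that the nitro group pulls electron density out of the alkene and makes C5 the electrophilic carbon. It reasoned that the oxygen end of partner A should be the more nucleophilic terminus, so that oxygen onto C5 should be the further advanced contact. The forecaster thought that the methyl and nitro groups on C1 would hamper the approach of C8, so that this contact should stay long. For the climb, the forecaster argued that an activated alkene should react readily, but that building the quaternary carbon and losing the conjugation of the nitro group should add some cost.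

How does the saddle point look? The optimised structure has lengths of 2.26 Å for C8-C1 and 1.92 Å for O7-C5 at the transition state. For the carbon-carbon contact, the forecast of 2.38 Å for C8-C1 was 0.12 Å too long, which counts as a hit. The forecast of 1.98 Å for O7-C5 was 0.06 Å too long, which counts as a hit.

How far have the bonds come? A word on definitions: charges are IAO charges and bond orders are Wiberg bond orders in the IAO basis, at B3LYP-D3(BJ)/def2-SVP. By that count C8-C1 stands at 33% of its change in bond order at the transition state, and O7-C5 stands at 47% of its change in bond order. The blind forecast that O7-C5 would be further along than C8-C1 at the transition state has the numbers leaning in its favour: they put O7-C5 ahead, though not by enough on every measure for a firm call. Between the two ends of the path, this is an early transition state.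

Which partner gives electrons? In the calculation partner A has given up 0.12 e of charge at the transition state.

How high is the climb? The convention comes in here: barriers are counted from the separated molecules; unless something else is named they are given in electronic energy, in the gas phase, at ωB97M-V/def2-TZVP//B3LYP-D3(BJ)/def2-SVP. The calculation finds a 7.7 kcal/mol barrier in electronic energy above the separated molecules at ωB97M-V/def2-TZVP//B3LYP-D3(BJ)/def2-SVP in the gas phase. Regarding that height, the blind forecast of 12.5 kcal/mol for the barrier in electronic energy above the separated molecules at ωB97M-V/def2-TZVP//B3LYP-D3(BJ)/def2-SVP in the gas phase was 4.8 kcal/mol too high.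

Where does the step end? The ring product lies at a -35.5 kcal/mol reaction energy in electronic energy between the separate, relaxed molecules of the two sides at ωB97M-V/def2-TZVP//B3LYP-D3(BJ)/def2-SVP in the gas phase.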